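`C[B:8](C)[C@@H:5]1[CH:1]=[CH:3][C:2](c2cc(F)cc(F)c2)=[CH:7]1`

In the drawing, a dimethylboryl group sits on C5, the one saturated carbon of the five-membered ring, and C5 also carries one hydrogen; its ring neighbours, C1 and C7, bear one hydrogen each: `C[B:8](C)[C@@H:5]1[CH:1]=[CH:3][C:2](c2cc(F)cc(F)c2)=[CH:7]1>>C[B:8](C)[C@H:1]1[CH:5]=[CH:7][C:2](c2cc(F)cc(F)c2)=[CH:3]1`. The step drawn here, read from left to right, is a [1,5]-sigmatropic shift of a boryl group around a cyclopentadiene ring. The two sides of this step are mirror images of one molecule, which a drawing without stereo marks does not show: the step is degenerate. In the reactant, `C[B:8](C)[C@@H:5]1[CH:1]=[CH:3][C:2](c2cc(F)cc(F)c2)=[CH:7]1`, the boron atom B8 has three bonds, two to methyl groups and one to C5. The ring holds two carbon-carbon double bonds, C1-C3 and C2-C7, joined through the single bond C3-C2. C2 bears the aryl substituent, a phenyl ring with fluorine atoms at both meta positions, and it is the one ring carbon without hydrogen. C3 and C7 flank C2 and carry one hydrogen each. Two bonds to boron change: B8-C5 breaks and B8-C1 forms. The carbon that loses boron and the carbon that receives it, C5 and C1, are ring neighbours. In the ring, C1-C3 drops to a single bond and C2-C7 drops to a single bond, while C3-C2 rises to a double bond and C5-C7 rises to a double bond. In the product, `C[B:8](C)[C@H:1]1[CH:5]=[CH:7][C:2](c2cc(F)cc(F)c2)=[CH:3]1`, C1 is the saturated ring carbon, bearing boron and one hydrogen, and C5 is an alkene carbon with one hydrogen. Counted from the reactant at its lowest located minimum: electronic energies, gas phase, geometries from B3LYP-D3(BJ)/def2-SVP throughout. The barrier of this step: 4.5 kcal/mol at B3LYP-D3(BJ)/def2-SVP; 4.0 kcal/mol at ωB97M-V/def2-TZVP; the move, -0.5 kcal/mol. In its class the 92 steps computed alike have a median move of -0.7 kcal/mol; the middle eight tenths reach from -2.2 kcal/mol to +0.2 kcal/mol: this step lies inside that span. The median move of the class, -0.7 kcal/mol, falls short of the allowance in size, so the allowance weighs more; the class's median added to the barrier at B3LYP-D3(BJ)/def2-SVP estimates the barrier at ωB97M-V/def2-TZVP for a next step computed alike, 1.5 kcal/mol being the allowance: eight of ten or more of the steps counted came within the allowance. The bare distance between this step's two barriers is 0.5 kcal/mol; after the median is added the sum, 3.8 kcal/mol, stands 0.2 kcal/mol away, within the allowance. This step is not among the 92 steps counted.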